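Look at what sits on the atoms that react. In `[CH:7]#[N+:2][NH-:9]` the chain has three heavy atoms: C7 carries one hydrogen and is drawn with a triple bond to N2, N2 bears the formal positive charge, and N9, bonded to N2, bears one hydrogen and the formal negative charge. In `CC(C)(C)O/[CH:8]=[CH:5]/C` a carbon-carbon double bond joins C8 and C5. C8 carries one hydrogen and the oxygen of a tert-butoxy group; C5 carries one hydrogen and a methyl group. The oxygen and the methyl group stand trans across that double bond.

These two molecules give `CC(C)(C)O[C@@H:8]1[CH:7]=[N:2][NH:9][C@H:5]1C`, a ring of five atoms. Going round it, C8 is bonded to C7, C7 to N2, N2 to N9, N9 to C5, and C5 back to C8. The tert-butoxy group stays on C8 and the methyl group on C5, and the formal charges are gone. C7-C8 and N9-C5 are new bonds. C8-C5 drops to a single bond, and C7-N2, drawn triple on the left, is drawn double on the right. As drawn, from left to right, this step is a 1,3-dipolar cycloaddition of a nitrile imine to an alkene.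

The path of this step comes next, with its energies and bond orders. Unless the sentence names something else, read every energy as electronic energy at B3LYP-D3(BJ)/def2-SVP in the gas phase and every barrier as measured from the complex of the two partners. The bond orders are of Wiberg's kind, in the IAO basis. The atoms to watch are C7 and C8 on one side of the ring, N9 and C5 on the other. The point at 1% of the stretch of the path in which the bonds change has an electronic energy at B3LYP-D3(BJ)/def2-SVP in the gas phase of 9.7 kcal/mol above the complex of the two partners, with 2.65 Å for C7-C8 (bond order 0.06), 2.64 Å for N9-C5 (0.06).

Where on the way does the transition state lie? The transition state lies at 32% of the stretch of the path in which the bonds change.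

How high does that saddle point stand? The climb comes out as a barrier of 15.8 kcal/mol above the complex of the two partners, in electronic energy at B3LYP-D3(BJ)/def2-SVP in the gas phase. Beside it stands a barrier of 16.9 kcal/mol above the complex of the two partners, in electronic energy at ωB97M-V/def2-TZVP//B3LYP-D3(BJ)/def2-SVP in the gas phase.

How much of their change in bond order have the two forming bonds gone through at that point? At the transition state the two forming bonds stand, on average, at 27% of their change in bond order; under 40% counts as early and over 60% as late, so it is early; the per cent of the stretch measures something else, the place on the way. The path runs in one stage.

What has become of C7-C8 and N9-C5 towards the close of the stretch? The point at 98% of the stretch of the path in which the bonds change has an electronic energy at B3LYP-D3(BJ)/def2-SVP in the gas phase of 39.4 kcal/mol below the complex of the two partners, with 1.60 Å for C7-C8 (bond order 0.94), 1.66 Å for N9-C5 (0.90). The path goes on beyond the point at 98% of that stretch: the energy there is still 13.3 kcal/mol above the minimum at the product end of the path. The calculation gives a reaction energy that comes to -52.7 kcal/mol between the minima at the two ends of the path, in electronic energy at B3LYP-D3(BJ)/def2-SVP in the gas phase.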